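Which bonds change when this six-membered ring gives up carbon dioxide, and what is left behind?

Start with what the drawing carries at the reacting atoms: `CO[C:5]1=[C:1](C)[CH2:2][C:8](=O)[O:4][CH2:7]1>>CO[C:5]([C:1](C)=[CH2:2])=[CH2:7].O=[C:8]=[O:4]`. The step drawn here, read from left to right, is a retro-hetero-Diels-Alder loss of carbon dioxide from a 3,6-dihydro-2-pyranone to a diene.

The ring of the reactant runs through C5, C1, C2, C8, O4 and C7. C5 carries a methoxy group and C1 a methyl group, and these two carbons share the ring's one carbon-carbon double bond, C1-C5. Next to C1 stands C2, a methylene carbon, and next to C5 stands C7, a second methylene carbon. C8 is the carbonyl carbon of the ring ester: it bears a doubly bonded oxygen outside the ring and is joined by a single bond to the ring oxygen O4, which is bonded to C7.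

Two bonds break in this step: C2-C8 and C7-O4. C2-C1 rises to a double bond, C5-C7 rises to a double bond, and C1-C5 drops to a single bond. The ring is gone, and an open diene remains, with methylene ends at C2 and C7, the methyl group on C1 and the methoxy group on C5. In the carbon dioxide, C8 stands between its two oxygens, and O4-C8 rises to a double bond.

In this class one molecule passes through the saddle point; level, geometries and harmonic frequencies: B3LYP-D3(BJ)/def2-SVP; an ideal gas, 298.15 K, 1 atm; barriers count from the reactant at its lowest located minimum. Zero-point energy, thermal enthalpy and entropy all change on the way up; the first two changes, and minus the temperature times the third, make the electronic barrier a free energy of activation. A correction of -1.8 kcal/mol leads from this step's barrier of 37.9 kcal/mol in electronic energy to 36.1 kcal/mol in free energy. -2.2 kcal/mol is the median correction over 491 of the class's steps, and -2.9 kcal/mol to -1.4 kcal/mol holds four in five of them; the step told here lies inside that range. With only the electronic barrier of a further step in hand: take off 2.2 kcal/mol, keep 0.8 kcal/mol as margin; at least four of five counted steps lay inside. Here: 35.7 kcal/mol with the median correction, 36.1 kcal/mol by the calculation: 0.4 kcal/mol apart, inside the margin.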